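The forecaster could see the structures of the two molecules, the bonds that change, the level and the medium; it could see no number of the calculation. The reaction as drawn is `CS[c:6]1o[cH:3][cH:2][cH:7]1.N#Cc1cccc([CH:1]=[O:8])c1>>CS[C@@:6]12O[C@@H:3]([CH:2]=[CH:7]1)[O:8][C@@H:1]2c1cccc(C#N)c1`.

As drawn, from left to right, this step is a hetero-Diels-Alder reaction of a diene with a heterodienophile.

Partner A is `CS[c:6]1[cH:7][cH:2][cH:3]o1`, which bears C2, C3, C6 and C7, and partner B is `N#Cc1cccc([CH:1]=[O:8])c1`, which bears C1 and O8. In partner A a five-membered ring holds one oxygen between C6 and C3, and a methylthio group stands on C6. In partner B an aldehyde group, made up of C1 and O8, stands on a benzene ring that also carries a cyano group. Two bonds form, C6-C1 and C3-O8, and the ring oxygen of partner A becomes one bridge of the bicyclic product. C7-C2 rises to a double bond, while C6-C7, C2-C3 and C1-O8 each drop to a single bond.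

The forecaster reasoned that the methylthio group would enrich the ring, but mistook C6 for the nucleophilic end, which with this donor on C6 is the far terminus, C3. It reasoned that the cyano group would draw electron density from C1 and make that carbon the electrophilic end. From this pairing one would expect very uneven bond formation: C6-C1 should be well advanced, while C3-O8 should be clearly longer, joining what the forecaster took for the less nucleophilic ring terminus to the carbonyl oxygen. The forecaster argued that the cycloaddition should cost the ring its stabilization. It judged that a carbonyl group would be a poor two-atom partner in a purely thermal reaction. The forecaster concluded that these two costs should outweigh the polar push and pull in setting the barrier. It assumed a modest driving force, and that should place the transition state at the centre of the path, neither early nor late.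

The energies come next. Unless the sentence names something else, read every energy as electronic energy with zero-point energy at ωB97M-V/def2-TZVP on geometries from B3LYP-D3(BJ)/def2-SVP in the gas phase and every barrier as measured from the separated molecules. For the height of the saddle point, keeping the structures of the saddle point and of the minima on both sides as B3LYP-D3(BJ)/def2-SVP gave them, the barrier in electronic energy with zero-point energy above the separated molecules in the gas phase is 23.6 kcal/mol at B3LYP-D3(BJ)/def2-SVP, 28.1 kcal/mol at B3LYP-D3(BJ)/def2-TZVP, 23.7 kcal/mol at M06-2X/6-311+G(d,p), 25.4 kcal/mol at ωB97X-D/def2-SVP and 25.5 kcal/mol at ωB97M-V/def2-TZVP. The blind forecast of 24.0 kcal/mol for the barrier in electronic energy with zero-point energy above the separated molecules at ωB97M-V/def2-TZVP//B3LYP-D3(BJ)/def2-SVP in the gas phase proved 1.5 kcal/mol too low, which counts as a hit. The product side comes with a reaction energy of 5.4 kcal/mol between the separate, relaxed molecules of the two sides, in electronic energy with zero-point energy at ωB97M-V/def2-TZVP//B3LYP-D3(BJ)/def2-SVP in the gas phase. At this level the step is uphill, so the guess of a modest driving force did not hold. Turning to the frontier orbitals of the two partners, the gap from the HOMO of partner B to the LUMO of partner A at B3LYP-D3(BJ)/def2-SVP, 7.3 eV, is larger than the gap from the HOMO of partner A to the LUMO of partner B at B3LYP-D3(BJ)/def2-SVP, 3.5 eV.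

The saddle point itself has a single imaginary frequency of 577i cm-1, and the path runs in one stage. The transition state belongs to the exo path, and its reacting atoms form a ring of six atoms. At this structure the calculation has C6-C1 measuring 2.04 Å at the transition state. The forecast of 2.05 Å for C6-C1 proved 0.01 Å too long, which counts as a hit. The oxygen end of the new ring comes out with C3-O8 measuring 1.80 Å. The forecast of 2.45 Å for C3-O8 proved 0.65 Å too long. The closed bicycle ends with C6-C1 measuring 1.60 Å at the product end of the path and C3-O8 measuring 1.45 Å.

How far the bonds have come is a question of bond orders, and bond orders are Wiberg bond orders in the IAO basis and charges are IAO charges, at B3LYP-D3(BJ)/def2-SVP. The bond order of C6-C1 at the transition state, 0.49, and that of C3-O8, 0.51, are about the same. C6-C1 has covered 54% of the way to its product bond order at the transition state, and C3-O8 has covered 56% of the way to its product bond order. Within the ring of partner A the optimised structure has a bond order of 1.66 for C7-C2, a bond order of 1.17 for C6-C7 and a bond order of 1.17 for C2-C3. The carbonyl group of partner B has a bond order of 1.28 for C1-O8. The two forming bonds reach a synchronicity of 0.99 at the transition state. C3-O8 and C6-C1 are about equally far along at the transition state. On average the two forming bonds stand at 55% of their change in bond order at the transition state. The blind forecast that the transition state would be central holds: the saddle point is central.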